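A: Start with the reactant as drawn, `F/[C:4]([CH3:5])=[CH:8]/[CH:1]=[CH:2]\[CH:6]=[CH:7]\Cl`. C4 carries a fluorine and a methyl group, whose carbon is C5 and one of whose hydrogens is H5. C4 is double-bonded to C8, C8 is joined to C1, and C1 is double-bonded to C2. C2 is joined to C6, C6 is double-bonded to C7, and C7 carries the chlorine. Each of C8, C1, C2 and C6 holds one hydrogen and no other group.

B: So fluorine sits at one end of the chain and chlorine at the other. Where can H5 go?

A: Two rival paths start here. The first is the one-five hydrogen shift, `F/[C:4]([CH3:5])=[CH:8]/[CH:1]=[CH:2]\C=C\Cl>>F[C:4](=[CH2:5])/[CH:8]=[CH:1]\[CH2:2]/C=C/Cl`. In it the H5-C5 bond breaks and the new H5-C2 bond forms. C5-C4 and C8-C1 rise to double bonds, while C4-C8 and C1-C2 drop to single bonds. C6 and C7 keep their double bond, and C2 ends up as a saturated carbon with two hydrogens.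

B: And the second?

A: The one-seven hydrogen shift, `F/[C:4]([CH3:5])=[CH:8]/[CH:1]=[CH:2]\[CH:6]=[CH:7]\Cl>>F[C:4](=[CH2:5])/[CH:8]=[CH:1]\[CH:2]=[CH:6]/[CH2:7]Cl`. The same H5-C5 bond breaks, but the new bond is H5-C7. C5-C4, C8-C1 and C2-C6 rise to double bonds, while C4-C8, C1-C2 and C6-C7 drop to single bonds. C7 ends up with the chlorine and two hydrogens. Both paths turn C5 into a methylene end on the fluorine-bearing C4.

B: What would one expect from the structures alone?

A: The forecaster reasoned that the one-seven shift would coil the chain into a relaxed array. It thought that the one-five shift would be confined to a tight array. The forecaster reasoned that the longer conjugated path would spread the shifting electron density and stabilise the transition state. The forecaster expected that the chlorine on C7 would make that end of the chain a good acceptor for the hydrogen. The forecaster argued that the one-seven product would keep its conjugated chain intact and that this edge would be felt partly in the barrier. The forecaster expected that the one-seven shift would have the lower barrier, and it guessed a figure for the gap.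

A: Energies are given in electronic energy at ωB97M-V/def2-TZVP//B3LYP-D3(BJ)/def2-SVP in the gas phase, unless something else is named, and a barrier is counted from the reactant at its lowest located minimum. The blind forecast that the one-seven hydrogen shift to ZZ-triene path would have the lower barrier holds: the barrier in electronic energy above the reactant at its lowest located minimum at ωB97M-V/def2-TZVP//B3LYP-D3(BJ)/def2-SVP in the gas phase on the one-seven hydrogen shift to ZZ-triene path, 31.7 kcal/mol, is lower than that on the one-five hydrogen shift to EZ-triene path, 45.3 kcal/mol. As for the size of the gap, the blind forecast of 8.0 kcal/mol for the gap by which the one-seven hydrogen shift to ZZ-triene path would lie below the other, both barriers taken in electronic energy above the reactant at its lowest located minimum at ωB97M-V/def2-TZVP//B3LYP-D3(BJ)/def2-SVP in the gas phase, came out 5.6 kcal/mol too small.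

B: Where does that leave the two paths?

A: The one-seven hydrogen shift to ZZ-triene path is favoured over the one-five hydrogen shift to EZ-triene path, of the paths computed. In the calculation, the barrier in electronic energy above the reactant at its lowest located minimum at ωB97M-V/def2-TZVP//B3LYP-D3(BJ)/def2-SVP in the gas phase of the one-seven hydrogen shift to ZZ-triene path lies 13.6 kcal/mol below that of the one-five hydrogen shift to EZ-triene path.

B: How far have the bonds come at the two saddle points?

A: The charges are IAO charges and the bond orders are of Wiberg's kind, in the IAO basis, at B3LYP-D3(BJ)/def2-SVP. The transition state is central in both paths. The one-five saddle point shows H5-C2 at 1.46 Å and H5-C5 at 1.45 Å at the transition state of the one-five hydrogen shift to EZ-triene path.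

B: And the one-seven saddle point?

A: It shows H5-C7 at 1.35 Å and H5-C5 at 1.39 Å at the transition state of the one-seven hydrogen shift to ZZ-triene path. At the transition state of the one-seven hydrogen shift to ZZ-triene path, H5-C5 and H5-C7 are about equally far along. Set side by side, H5-C5 at the transition state of the one-seven hydrogen shift to ZZ-triene path, 1.39 Å, is shorter than that bond at the transition state of the one-five hydrogen shift to EZ-triene path, 1.45 Å.

B: What about the charges on H5 and C5?

A: The two paths are about the same in the charge on H5 and the charge on C5, all at the transition state.

B: Now the two product sides. How do they compare?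

A: The reaction energy in electronic energy between the separate, relaxed molecules of the two sides at ωB97M-V/def2-TZVP//B3LYP-D3(BJ)/def2-SVP in the gas phase on the one-seven hydrogen shift to ZZ-triene path, 5.1 kcal/mol, is lower than that on the one-five hydrogen shift to EZ-triene path, 7.9 kcal/mol.

B: What do the barriers come to at the level of the geometries?

A: The barrier in electronic energy above the reactant at its lowest located minimum at B3LYP-D3(BJ)/def2-SVP in the gas phase on the one-seven hydrogen shift to ZZ-triene path, 25.9 kcal/mol, is lower than that on the one-five hydrogen shift to EZ-triene path, 43.8 kcal/mol.

B: And the H5-C5 distance at the transition state: does it go along with the barrier?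

A: In this pair the lower barrier in electronic energy above the reactant at its lowest located minimum at ωB97M-V/def2-TZVP//B3LYP-D3(BJ)/def2-SVP in the gas phase goes with the shorter H5-C5 distance at the transition state.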